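`C[C:9]#[N+:6][CH2-:1].CC(C)/[CH:5]=[CH:3]\C`

Take nothing on trust; start with what the drawing shows. On one partner a methyl group sits on C9, C9 is joined to N6, and N6 to C1, a methylene end. N6 carries the formal positive charge and C1 the formal negative one. On the other partner C3 and C5 share the double bond; C3 carries a methyl group and C5 an isopropyl group. The reaction as drawn is `C[C:9]#[N+:6][CH2-:1].CC(C)/[CH:5]=[CH:3]\C>>CC(C)[C@@H:5]1[CH2:1][N:6]=[C:9](C)[C@@H:3]1C`. As drawn, from left to right, this step is a 1,3-dipolar cycloaddition of a nitrile ylide to an alkene.

Compare the two sides: C9-C3 forms, C1-C5 forms, C3-C5 drops to a single bond, and N6-C9 drops from a triple to a double bond. The isopropyl group stands next to the new C1-C5 bond. The methyl group on C3 stands next to the new C9-C3 bond, and the methyl group on C9 stands at its other end. The drawn product `CC1=NC[C@@H](C(C)C)[C@H]1C` holds a ring of five atoms. The drawing settles which bonds change; the path itself stays open.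

Any number needs its terms stated: the charges are IAO charges and the bond orders are of Wiberg's kind, in the IAO basis. The level is B3LYP-D3(BJ)/def2-SVP in the gas phase, the energies are given in electronic energy and a barrier is counted from the complex of the two partners, unless something else is named.

So what do C9-C3 and C1-C5 measure near the start of the stretch in which they change? Once 3% of the stretch of the path in which the bonds change lies behind, the electronic energy at B3LYP-D3(BJ)/def2-SVP in the gas phase has come to 6.7 kcal/mol above the complex of the two partners; C9-C3 measures 2.71 Å (bond order 0.06), C1-C5 measures 3.02 Å (0.05).

Where, then, does the transition state lie? The transition state lies at 39% of the stretch of the path in which the bonds change. How high is that saddle point? The calculation gives an 11.4 kcal/mol barrier above the complex of the two partners, in electronic energy at B3LYP-D3(BJ)/def2-SVP in the gas phase. Beside it stands a 13.0 kcal/mol barrier above the complex of the two partners, in electronic energy at ωB97M-V/def2-TZVP//B3LYP-D3(BJ)/def2-SVP in the gas phase.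

At that saddle point, which of C9-C3 and C1-C5 has come further? At the transition state, C9-C3 and C1-C5 are about equally far along. And how far has the pair of them travelled in bond order by then? At the transition state the two forming bonds stand, on average, at 24% of their change in bond order; under 40% counts as early and over 60% as late, so it is early; the per cent of the stretch measures something else, the place on the way.

One point proves little: do C1-C5 and C9-C3 change together along the whole path, or one after the other? Along the path C1-C5 and C9-C3 change together. The path has a single stage. Where does each of the two reach the midpoint of its change? C9-C3 has made half of its change by 56% of the stretch of the path in which the bonds change, and C1-C5 has made half of its change by 56% of that stretch.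

What do C9-C3 and C1-C5 measure once the saddle point is passed? Once 51% of the stretch of the path in which the bonds change lies behind, the electronic energy at B3LYP-D3(BJ)/def2-SVP in the gas phase has come to 9.1 kcal/mol above the complex of the two partners; C9-C3 measures 2.24 Å (bond order 0.41), C1-C5 measures 2.38 Å (0.41). At 51% of that stretch the path is not yet at its end: the energy there lies 74.6 kcal/mol above the minimum at the product end of the path. The step as a whole has a reaction energy that comes to -65.5 kcal/mol between the minima at the two ends of the path, in electronic energy at B3LYP-D3(BJ)/def2-SVP in the gas phase. This step's reaction energy is better taken from ωB97M-V/def2-TZVP, which on the same geometries gives -74.1 kcal/mol.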